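What does changing the methoxy group on the ring to an acetoxy group do to the barrier of this silyl shift?

Good question, and the place to begin is the drawing. The methoxy member is `CO[C:1]1=[CH:6][CH:3]=[CH:5][C@@H:4]1[SiH3:9]` and the acetoxy member is `CC(=O)O[C:1]1=[CH:6][CH:3]=[CH:5][C@@H:4]1[SiH3:9]`. The ring has five carbons in both. C1 carries the oxygen of the varied group and a double bond to C6, while the neighbouring C4 carries the silyl group and a hydrogen. The whole step, for the methoxy member, is `CO[C:1]1=[CH:6][CH:3]=[CH:5][C@@H:4]1[SiH3:9]>>CO[C@@:1]1([SiH3:9])[CH:6]=[CH:3][CH:5]=[CH:4]1`. Si9-C4 breaks and Si9-C1 forms. C4-C5 and C6-C3 rise to double bonds, while C1-C6 and C3-C5 drop to single bonds. The varied group therefore stands directly on C1, an atom that gains a bond. In one member the oxygen on C1 carries a methyl group, in the other an acetyl group.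

The forecaster reasoned that the methoxy oxygen would push its lone pair into the ring as a strong donor. It reasoned that the acetoxy oxygen would be a much weaker donor, since its lone pair would already be drawn into the carbonyl. It reasoned that this conjugation would be given up as C1 became a quaternary centre. The methoxy member should then give up more stabilisation on the way to the transition state. The forecaster reasoned as well that a strong donor at C1 would work against the charge pattern of the bridged transition state. It judged that the oxygen would stay a spectator to the bond changes. The forecaster expected the acetoxy member to have the lower barrier by a moderate margin.

Unless something else is named, an energy here is an electronic energy at ωB97M-V/def2-TZVP on geometries from B3LYP-D3(BJ)/def2-SVP in the gas phase, and a barrier is counted from the reactant at its lowest located minimum. Take the direction of the effect: the blind forecast that the acetoxy member would have the lower barrier holds: the barrier in electronic energy above the reactant at its lowest located minimum at ωB97M-V/def2-TZVP//B3LYP-D3(BJ)/def2-SVP in the gas phase for the methoxy member, 19.3 kcal/mol, is higher than that for the acetoxy member, 14.1 kcal/mol. The blind forecast of 2.0 kcal/mol for the gap by which the acetoxy member would lie below the other, both barriers taken in electronic energy above the reactant at its lowest located minimum at ωB97M-V/def2-TZVP//B3LYP-D3(BJ)/def2-SVP in the gas phase, came out 3.2 kcal/mol too small. Stated from one member to the other, the barrier in electronic energy above the reactant at its lowest located minimum at ωB97M-V/def2-TZVP//B3LYP-D3(BJ)/def2-SVP in the gas phase of the acetoxy member lies 5.2 kcal/mol below that of the methoxy member.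

Now look inside the two transition states. By bond order is meant the Wiberg bond order in the IAO basis, at B3LYP-D3(BJ)/def2-SVP. The varied group stands on C1. The bond to ask about next is Si9-C1. Here the share of its change in bond order that Si9-C1 has made at the transition state of the methoxy member, 59%, is larger than that at the transition state of the acetoxy member, 53%.

Then comes the breaking bond, Si9-C4, and the evenness of the shift. The two members are about the same in the share of its change in bond order that Si9-C4 has made and the synchronicity, all at the transition state. Within the acetoxy member, Si9-C4 and Si9-C1 are about equally far along at the transition state of the acetoxy member. For the pair of bonds, the two forming and breaking bonds have made 60% of their change in bond order on average at the transition state of the methoxy member, and the two forming and breaking bonds have made 55% of their change in bond order on average at the transition state of the acetoxy member.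

Now the end of the step, with the silyl group on C1: the reaction energy in electronic energy between the separate, relaxed molecules of the two sides at ωB97M-V/def2-TZVP//B3LYP-D3(BJ)/def2-SVP in the gas phase for the methoxy member, 14.1 kcal/mol, is higher than that for the acetoxy member, 6.1 kcal/mol. One pair of barriers remains, from the method of the geometries: the barrier in electronic energy above the reactant at its lowest located minimum at B3LYP-D3(BJ)/def2-SVP in the gas phase for the acetoxy member, 16.1 kcal/mol, is lower than that for the methoxy member, 20.9 kcal/mol.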